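The forecaster could see the two structures, the bonds that change, the level and the medium, and it could see no number of the calculation. The step in front of it is `C1CC1[N+:7](=[CH2:4])[O-:3].C[C:6]#[C:9]c1cccnc1>>C[C:6]1=[C:9](c2cccnc2)[CH2:4][N:7](C2CC2)[O:3]1`. The step drawn here, read from left to right, is a 1,3-dipolar cycloaddition of a nitrone to an alkyne. Partner A is `[CH2:4]=[N+:7]([O-:3])C1CC1`, which bears O3, C4 and N7, and partner B is `C[C:6]#[C:9]c1cccnc1`, which bears C6 and C9.

Reading the drawing is plain work. C4 is a bare methylene end, and N7 carries a cyclopropyl ring. On the alkyne, C6 carries a methyl group and C9 carries a pyridine ring. Two bonds form, C4-C9 and O3-C6, and they close a ring of five atoms: O3, C4, N7, C9 and C6.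

The forecaster reasoned that an internal alkyne should pay an extra price for the addition. It reasoned that the pyridine ring should be a mild activator at best. It also judged that the cyclopropyl ring on nitrogen would hinder the approach very little. From these points the forecaster inferred a figure for the barrier in free energy. For the geometry, the forecaster expected the carbon-carbon contact to be the shorter one at the transition state, and it expected the carbon-oxygen contact to be the longer one. It thought that conjugation with the ring on C9 would help the carbon-carbon contact along. The forecaster expected both new bonds to be still a long way from their final lengths at the transition state. It also expected the alkyne to be only slightly bent. It concluded that the transition state would be early, and that the energy released in making the two new bonds would be what makes it so.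

Now for the calculation, starting with the climb. Before the figures, a word on the yardstick: unless something else is named, an energy here is a free energy (harmonic, 1 atm) at ωB97M-V/def2-TZVP on geometries from B3LYP-D3(BJ)/def2-SVP in the gas phase and a barrier is counted from the separated molecules. Electronic energy alone gives a barrier that comes to 10.0 kcal/mol above the separated molecules, in electronic energy at B3LYP-D3(BJ)/def2-SVP in the gas phase. The figure a chemist planning this step wants is a barrier that comes to 27.3 kcal/mol above the separated molecules, in free energy (harmonic, 1 atm) at ωB97M-V/def2-TZVP//B3LYP-D3(BJ)/def2-SVP in the gas phase. The blind forecast of 23.0 kcal/mol for the barrier in free energy (harmonic, 1 atm) above the separated molecules at ωB97M-V/def2-TZVP//B3LYP-D3(BJ)/def2-SVP in the gas phase came out 4.3 kcal/mol too low.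

Getting the partners into shape for the transition state costs energy: the electronic distortion energy of partner A at B3LYP-D3(BJ)/def2-SVP in the gas phase, 13.0 kcal/mol, and that of partner B, 12.9 kcal/mol, are about the same. Set against that cost is an electronic interaction energy of -15.8 kcal/mol between the two distorted partners at the transition state at B3LYP-D3(BJ)/def2-SVP in the gas phase. A look at the orbitals of the two partners adds one thing: the gap from the HOMO of partner A to the LUMO of partner B at B3LYP-D3(BJ)/def2-SVP, 4.9 eV, is smaller than the gap from the HOMO of partner B to the LUMO of partner A at B3LYP-D3(BJ)/def2-SVP, 5.8 eV. Across the whole step the calculation has a -33.1 kcal/mol reaction energy between the separate, relaxed molecules of the two sides, in free energy (harmonic, 1 atm) at ωB97M-V/def2-TZVP//B3LYP-D3(BJ)/def2-SVP in the gas phase.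

Next come the two contacts, beginning with the carbon-carbon one. The optimised structure has C4-C9 measuring 2.19 Å at the transition state. The forecast of 2.20 Å for C4-C9 came out 0.01 Å too long, which counts as a hit. The finished ring has C4-C9 measuring 1.52 Å at the product end of the path. On the carbon-oxygen side, the same optimised structure has O3-C6 measuring 2.06 Å at the transition state. The forecast of 2.32 Å for O3-C6 came out 0.26 Å too long. The closed ring ends up with O3-C6 measuring 1.37 Å at the product end of the path.

How far along are the bonds at that point? By bond order is meant the Wiberg bond order in the IAO basis, by charge the IAO charge, at B3LYP-D3(BJ)/def2-SVP. The two new bonds show C4-C9 with a bond order of 0.34 at the transition state and O3-C6 with a bond order of 0.34. Among the bonds already present, the calculation has C4-N7 with a bond order of 1.40, C9-C6 with a bond order of 2.35 and N7-O3 with a bond order of 1.21. C4-C9 has made 34% of its change in bond order, and O3-C6 has made 32% of its change in bond order. On average the two forming bonds stand at 33% of their change in bond order. The blind forecast that the transition state would be early holds: the saddle point is early.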